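A: The forecaster could see the structures, the bonds that change, the level and the medium; it could see no number of the calculation. The step as drawn is `C[C:9](=O)[C@@:8]1(C)[CH:5]=[CH:1][C:7](c2ccc(F)cc2)=[CH:6]1>>C[C:9](=O)[C@H:6]1[C:8](C)=[CH:5][CH:1]=[C:7]1c1ccc(F)cc1`. As drawn, from left to right, this step is a [1,5]-sigmatropic shift of an acyl group around a cyclopentadiene ring.

B: What does the drawing itself tell us?

A: In the reactant, C8 is the one saturated ring carbon, and it carries a methyl group and the acetyl group. C9 is the carbonyl carbon of that acetyl group. C6 is a ring neighbour of C8 and bears one hydrogen, and C7 beside it holds the fluorophenyl group. C9-C8 breaks and C9-C6 forms. In the product, C6 is the saturated ring carbon, with the acetyl group and a hydrogen on it, and the methyl group stands on C8, now an alkene carbon. C8-C5 rises to a double bond, and so does C7-C1. C6-C7 drops to a single bond, and so does C1-C5.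

B: With that drawing alone, what did the forecaster make of the acetyl group?

A: The forecaster reasoned that an acyl group would be a good migrator because its carbonyl carbon is electrophilic. The forecaster argued that the pi system of the carbonyl should overlap with the diene terminus as the new bond forms, and that this would stabilise the transition state. The barrier should then stay below that of a plain alkyl migration.

B: What shape did it picture at the top?

A: The forecaster pictured a bridged arrangement, with C9 roughly symmetric over the edge from C8 to C6. Both bonds should be partly made there. The forecaster judged that the step would release some energy, and it reasoned that this would shift the transition state slightly toward the reactant side. The forming bond C9-C6 should then be a little longer than the breaking bond C9-C8. The forecaster concluded that the transition state would be central, since the bridge should be close to symmetric and both bonds should be comparably made.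

B: Now the saddle point itself. What motion belongs to it?

A: The calculation locates a transition state with a single imaginary frequency of 533i cm-1. Of the stretching of the two forming and breaking bonds in the imaginary mode, C9-C6 makes up 50%, and of the stretching of the two forming and breaking bonds in the imaginary mode, C9-C8 makes up 50%.

B: Take the breaking bond. How long is it?

A: The reactant has C9-C8 at 1.55 Å at the reactant end of the path. The optimised transition state has C9-C8 at 1.95 Å at the transition state. The forecast of 2.10 Å for C9-C8 came out 0.15 Å too long, which counts as a hit.

B: And the forming bond?

A: The transition state has C9-C6 at 1.95 Å. The forecast of 2.20 Å for C9-C6 came out 0.25 Å too long. C9-C6 at the transition state, 1.95 Å, and C9-C8, 1.95 Å, are about the same. The product has C9-C6 at 1.54 Å at the product end of the path.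

B: How far have these two bonds come?

A: Here the charges are IAO charges and the bond orders are of Wiberg's kind, in the IAO basis. The transition state has C9-C6 with a bond order of 0.39 at the transition state and C9-C8 with a bond order of 0.40. C9-C6 has made 41% of its change in bond order, and C9-C8 has made 57% of its change in bond order. The two forming and breaking bonds have made 49% of their change in bond order on average, with a synchronicity of 0.84 at the transition state. The blind forecast that the transition state would be central holds: the transition state is central.

B: What of the bonds inside the ring?

A: The same saddle point has C8-C5 with a bond order of 1.30 at the transition state and C7-C1 with a bond order of 1.34. In the calculation it also has C6-C7 with a bond order of 1.32 and C1-C5 with a bond order of 1.48.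

B: That leaves the energy. How high is the step?

A: Energies are given in electronic energy at B3LYP-D3(BJ)/def2-SVP in the gas phase, unless something else is named, and a barrier is counted from the minimum at the reactant end of the path. The step as a whole carries a -5.2 kcal/mol reaction energy in electronic energy between the minima at the two ends of the path at B3LYP-D3(BJ)/def2-SVP in the gas phase. For the climb, the calculation has a barrier in electronic energy above the minimum at the reactant end of the path at B3LYP-D3(BJ)/def2-SVP in the gas phase that comes to 21.4 kcal/mol. The blind forecast of 23.0 kcal/mol for the barrier in electronic energy above the minimum at the reactant end of the path at B3LYP-D3(BJ)/def2-SVP in the gas phase came out 1.6 kcal/mol too high, which counts as a hit.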